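In `C/[CH:7]=[CH:5]\[CH2:4][O:3]/[CH:8]=[CH:9]/c1ccc(O)cc1` a single oxygen, O3, links two unsaturated arms. On one side it holds the methylene carbon C4, which continues to the double bond between C5 and C7, and C7 carries a methyl group. On the other side it holds C8, double-bonded to C9, and C9 carries a para-hydroxyphenyl ring. The two carbons that meet, C7 and C9, are thus the ones bearing these substituents. In the product `[CH2:4]=[CH:5][C@@H:7](C)[C@@H:9]([CH:8]=[O:3])c1ccc(O)cc1`, C9-C7 is a new bond and O3-C4 is lost. C8-O3 rises to a double bond, giving the aldehyde group, and C4-C5 rises to a double bond, giving a vinyl group. C9-C8 drops to a single bond, and C5-C7 drops to a single bond. At the transition state the reacting atoms form a ring of six atoms, in a boat shape.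

How high does this saddle point stand? Is that height one number, or does it depend on the kind of energy quoted, on the level of theory and on the medium?

Barriers are counted from the reactant at its lowest located minimum; unless something else is named they are given in electronic energy, in the gas phase, at ωB97M-V/def2-TZVP//B3LYP-D3(BJ)/def2-SVP. For this rearrangement the calculation gives a 35.9 kcal/mol barrier in electronic energy above the reactant at its lowest located minimum at ωB97M-V/def2-TZVP//B3LYP-D3(BJ)/def2-SVP in the gas phase. The bare electronic energy is the bottom of a ladder of kinds of energy. With the zero-point term included, the step has a 34.0 kcal/mol barrier in electronic energy with zero-point energy above the reactant at its lowest located minimum at ωB97M-V/def2-TZVP//B3LYP-D3(BJ)/def2-SVP in the gas phase. The next rung is a 33.7 kcal/mol barrier in enthalpy above the reactant at its lowest located minimum at ωB97M-V/def2-TZVP//B3LYP-D3(BJ)/def2-SVP in the gas phase, and the one after it is a 35.4 kcal/mol barrier in free energy (harmonic, 1 atm) above the reactant at its lowest located minimum at ωB97M-V/def2-TZVP//B3LYP-D3(BJ)/def2-SVP in the gas phase.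

The treatment of low modes after Grimme gives each vibration an entropy between that of a harmonic oscillator and that of a free rotor, nearer the rotor the softer the vibration, while zero-point energy and enthalpy stay harmonic. Treated in this way, the step has a 34.8 kcal/mol barrier in free energy (low modes after Grimme, 1 atm) above the reactant at its lowest located minimum at ωB97M-V/def2-TZVP//B3LYP-D3(BJ)/def2-SVP in the gas phase. The molar standard state is the remaining rung: the rearrangement has a 35.4 kcal/mol barrier in free energy (harmonic, 1 M) above the reactant at its lowest located minimum at ωB97M-V/def2-TZVP//B3LYP-D3(BJ)/def2-SVP in the gas phase, and also a 34.8 kcal/mol barrier in free energy (low modes after Grimme, 1 M) above the reactant at its lowest located minimum at ωB97M-V/def2-TZVP//B3LYP-D3(BJ)/def2-SVP in the gas phase.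

The second axis is the electronic method. Keeping the structures of the saddle point and of the minima on both sides as B3LYP-D3(BJ)/def2-SVP gave them, the barrier in electronic energy above the reactant at its lowest located minimum in the gas phase is 28.9 kcal/mol at B3LYP-D3(BJ)/def2-SVP, 35.9 kcal/mol at M06-2X/6-311+G(d,p), 37.2 kcal/mol at ωB97X-D/def2-SVP and 35.9 kcal/mol at ωB97M-V/def2-TZVP. Taken one at a time, going from B3LYP-D3(BJ)/def2-SVP to M06-2X/6-311+G(d,p)//B3LYP-D3(BJ)/def2-SVP, in electronic energy in the gas phase, raises the barrier, counted from the reactant at its lowest located minimum, by 7.0 kcal/mol. For the remaining functional on the smaller basis, going from B3LYP-D3(BJ)/def2-SVP to ωB97X-D/def2-SVP//B3LYP-D3(BJ)/def2-SVP, in electronic energy in the gas phase, raises the barrier, counted from the reactant at its lowest located minimum, by 8.2 kcal/mol.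

The continuum media come last. Going from the gas phase to a conductor-like polarizable continuum model of acetonitrile at B3LYP-D3(BJ)/def2-SVP, in electronic energy, lowers the barrier, counted from the reactant at its lowest located minimum, by 1.1 kcal/mol, and going from the gas phase to the SMD (solvation model based on density) continuum model of acetonitrile at B3LYP-D3(BJ)/def2-SVP, in electronic energy, moves the barrier, counted from the reactant at its lowest located minimum, by 0.2 kcal/mol, which counts as about the same. Then, going from the gas phase to a conductor-like polarizable continuum model of toluene at B3LYP-D3(BJ)/def2-SVP, in electronic energy, moves the barrier, counted from the reactant at its lowest located minimum, by 0.6 kcal/mol, which counts as about the same, and going from the gas phase to the SMD (solvation model based on density) continuum model of toluene at B3LYP-D3(BJ)/def2-SVP, in electronic energy, moves the barrier, counted from the reactant at its lowest located minimum, by 0.0 kcal/mol, which counts as about the same.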